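The forecaster saw the two drawn structures, the list of bonds that change, and the method; it saw no computed energy, no distance and no bond order. What the structures show is this. In the reactant `C#[C:2][O:4][N:5]=[CH2:1]` the alkynyl carbon C2 is bonded to O4, O4 is bonded to N5, and N5 carries a double bond to the methylene carbon C1. In the product `C#[C:2][N+:5]([O-:4])=[CH2:1]` the same carbon C2 sits on N5, which now bears a formal positive charge, while O4 bears a formal negative charge. N5-C2 forms and O4-C2 breaks, so the alkynyl group moves from one atom to its neighbour, and the oxygen-nitrogen link stays in place on both sides of the arrow.

The forecaster reasoned that C2 would have to bridge O4 and N5 in a three-membered arrangement. It thought that the perpendicular pi system of the alkynyl group could interact with both termini at once, which should ease the shift. Against this, the forecaster argued that the nitrogen lone pair would be partly tied up with the imine (a mistake, as that lone pair is orthogonal to the imine pi bond and not conjugated with it) and that the bridging carbon would pass through a geometry with weak bonding to both heteroatoms. A unimolecular shift on a neutral closed-shell molecule was therefore expected to demand considerable activation. On geometry, the forecaster judged that the two heteroatoms should hold the carbon about equally, so that the saddle point should be nearly symmetric. The carbon-oxygen bond was expected to be stretched well beyond its normal length. The new nitrogen-carbon contact was expected to be slightly longer than that, since oxygen should still grip the carbon somewhat more tightly. The forecaster inferred that the transition state would lie midway along the path.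

Now the computed path: the path runs in one stage. At the outset the optimised reactant has an O4-C2 distance of 1.30 Å at the reactant end of the path. At the saddle point the same bond appears as an O4-C2 distance of 1.47 Å at the transition state. The forecast of 1.80 Å for O4-C2 came out 0.33 Å too long. The other edge of the ring at C2 comes next, and the optimised saddle point has an N5-C2 distance of 1.52 Å; the end of this bond's journey is an N5-C2 distance of 1.40 Å at the product end of the path. For this contact, the blind forecast of 1.90 Å for N5-C2 at the transition state came out 0.38 Å too long.

How far the bonding has changed is a question for bond orders, and bond orders are Wiberg bond orders in the IAO basis and charges are IAO charges, at B3LYP-D3(BJ)/def2-SVP. The calculation finds N5-C2 with a bond order of 0.68 at the transition state and O4-C2 with a bond order of 0.72. On a common scale of progress, the two forming and breaking bonds have made 53% of their change in bond order on average. As to where the saddle point lies, the blind forecast that the transition state would be central holds: the saddle point is central.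

The height of the saddle point remains, and a convention is needed: unless something else is named, an energy here is an electronic energy at M06-2X/def2-TZVP on geometries from B3LYP-D3(BJ)/def2-SVP in the gas phase, and a barrier is counted from the minimum at the reactant end of the path. The products lie at a reaction energy in electronic energy between the minima at the two ends of the path at M06-2X/def2-TZVP//B3LYP-D3(BJ)/def2-SVP in the gas phase that comes to 10.9 kcal/mol. The climb to the bridged structure comes out as a barrier of 61.6 kcal/mol in electronic energy above the minimum at the reactant end of the path at M06-2X/def2-TZVP//B3LYP-D3(BJ)/def2-SVP in the gas phase. The blind forecast of 38.0 kcal/mol for the barrier in electronic energy above the minimum at the reactant end of the path at M06-2X/def2-TZVP//B3LYP-D3(BJ)/def2-SVP in the gas phase came out 23.6 kcal/mol too low.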